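Start with the ring in which the bonds change, and take its atoms from the reaction as drawn: `C[CH:3]=[N+:4]=[N-:8].CS(=O)(=O)/[CH:2]=[CH:7]/C>>CS(=O)(=O)[C@H:2]1[N:8]=[N:4][C@H:3](C)[C@@H:7]1C`. At the transition state the reacting atoms C3, N4, N8, C2 and C7 form a ring of five atoms. As drawn, from left to right, this step is a 1,3-dipolar cycloaddition of a diazo compound to an alkene.

Where do you find these five atoms? On the left, C3 carries a methyl group and a hydrogen, and it is doubly bonded to N4, which has the formal plus charge. N8, at the end of the chain, has the formal minus charge. In the second molecule, C2 bears the sulfonyl group, C7 bears a methyl group, and these two carbons are doubly bonded to each other. Which bonds must change? Two bonds form, C3-C7 and N8-C2. C3-N4 drops to a single bond, and so does C7-C2. On the right of the arrow, N4 and N8 are doubly bonded to each other, and C2, C3 and C7 each carry a hydrogen.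

Now for the structures behind the energies. The saddle point and the minima on both sides were optimised at B3LYP-D3(BJ)/def2-SVP, and every other level here is a single point on those geometries. That leaves you with open questions. How high is this barrier? How far does its number differ from level to level? And what does the step come to in energy at each level?

One convention comes ahead of any number: energies are given in electronic energy at B3LYP-D3(BJ)/def2-SVP in the gas phase and a barrier is counted from the separated molecules, unless something else is named.

Take the shifts before the barriers, one level at a time, each counted from the level of the optimisation. In the opening single point, going from B3LYP-D3(BJ)/def2-SVP to M06-2X/6-311+G(d,p)//B3LYP-D3(BJ)/def2-SVP, in electronic energy in the gas phase, raises the barrier, counted from the separated molecules, by 2.4 kcal/mol. For the next single point, going from B3LYP-D3(BJ)/def2-SVP to PBE0-D3(BJ)/def2-TZVP//B3LYP-D3(BJ)/def2-SVP, in electronic energy in the gas phase, raises the barrier, counted from the separated molecules, by 2.7 kcal/mol. And for the remaining one, going from B3LYP-D3(BJ)/def2-SVP to ωB97X-D/6-311+G(d,p)//B3LYP-D3(BJ)/def2-SVP, in electronic energy in the gas phase, raises the barrier, counted from the separated molecules, by 4.2 kcal/mol.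

What are the barriers themselves? Starting from the level of the optimisation and keeping the order you have just met, the barrier in electronic energy above the separated molecules in the gas phase, always with the saddle point and the minima on both sides as optimised at B3LYP-D3(BJ)/def2-SVP, comes to 5.8 kcal/mol at B3LYP-D3(BJ)/def2-SVP, 8.2 kcal/mol at M06-2X/6-311+G(d,p), 8.5 kcal/mol at PBE0-D3(BJ)/def2-TZVP and 10.0 kcal/mol at ωB97X-D/6-311+G(d,p).

Now go to the other end of the path, where both new bonds stand in the drawn product. What is the energy of the step from one side of the arrow to the other? The step carries a reaction energy of -37.3 kcal/mol in electronic energy between the separate, relaxed molecules of the two sides at B3LYP-D3(BJ)/def2-SVP in the gas phase. The opening single point assigns it a reaction energy of -41.9 kcal/mol in electronic energy between the separate, relaxed molecules of the two sides at M06-2X/6-311+G(d,p)//B3LYP-D3(BJ)/def2-SVP in the gas phase. Next in line comes a reaction energy of -40.4 kcal/mol in electronic energy between the separate, relaxed molecules of the two sides at PBE0-D3(BJ)/def2-TZVP//B3LYP-D3(BJ)/def2-SVP in the gas phase. The series closes with a reaction energy of -41.8 kcal/mol in electronic energy between the separate, relaxed molecules of the two sides at ωB97X-D/6-311+G(d,p)//B3LYP-D3(BJ)/def2-SVP in the gas phase.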